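`COC(=O)C[C:8]#[N+:6][S-:4].c1coc([C:3]#[CH:9])n1>>COC(=O)C[c:8]1[n:6][s:4][c:3](-c2ncco2)[cH:9]1`

`Fc1ccccc1[C:8]#[N+:6][S-:4].c1coc([C:3]#[CH:9])n1>>Fc1ccccc1-[c:8]1[n:6][s:4][c:3](-c2ncco2)[cH:9]1`

The two reactions drawn here belong to one class: read from left to right, each is a 1,3-dipolar cycloaddition of a nitrile sulfide to an alkyne.

Same in both: the alkyne partner, the nitrile sulfide unit and the bonds made. The alkyne partner is an oxazole, a five-membered ring with one oxygen and one nitrogen, and an ethynyl group sits on the ring carbon between those two heteroatoms. C3 is the alkyne carbon joined to that ring; C9 is the terminal alkyne carbon and carries a hydrogen. The other partner in each reaction is a nitrile sulfide: C8 is triple-bonded to N6, and N6 is joined to S4, with a formal plus charge on N6 and a formal minus charge on S4. Two bonds form: C8-C9 and S4-C3. No bond breaks as drawn; C8-N6 and C9-C3, both triple on the left, end up as bonds of the new ring.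

The one change is the group on C8, an atom that gains a bond. In the (methoxycarbonyl)methyl member, a methylene carbon is bonded to C8, and that methylene carries a methyl ester. In the 2-fluorophenyl member, a benzene ring is bonded to C8 through one ring carbon, with fluorine on the neighbouring ring carbon.

Each product is an isothiazole, a five-membered ring of sulfur, nitrogen and three carbons. Going round it: S4, N6, C8, C9, C3, and back to S4. C3 carries the oxazole, C9 its hydrogen, and C8 the varied group.

All barriers here are electronic energies from one level, B3LYP-D3(BJ)/def2-SVP; two barriers that lie 1.0 kcal/mol or less apart count as too close to call; a barrier means, for both members, the height above the separated molecules; the energies in both media rest on the geometries optimised in the gas phase.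

In the gas phase one finds a barrier of 2.9 kcal/mol for the (methoxycarbonyl)methyl member and of 4.6 kcal/mol for the 2-fluorophenyl member; the gap is 1.7 kcal/mol, and the lower barrier is the (methoxycarbonyl)methyl member's.

In a conductor-like polarizable continuum model of toluene the calculation gives 5.2 kcal/mol for the (methoxycarbonyl)methyl member and 6.3 kcal/mol for the 2-fluorophenyl member: the two lie 1.1 kcal/mol apart, and the (methoxycarbonyl)methyl member has the lower barrier.

The (methoxycarbonyl)methyl member's barrier moves by +2.3 kcal/mol from the gas phase to the conductor-like model of toluene, the 2-fluorophenyl member's by +1.7 kcal/mol; the gap between the two, counted as the 2-fluorophenyl member's barrier less the (methoxycarbonyl)methyl member's, changes from +1.7 kcal/mol to +1.1 kcal/mol, by 0.6 kcal/mol.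

Across 312 counted pairs of 247 reactions in this class, barriers move by 1.2 kcal/mol in the median, gaps by 0.1 kcal/mol, each taken without its sign; in eight of ten pairs the gap moves by 0.3 kcal/mol at most; 99 of the pairs have a gap that is called in the gas phase: in the conductor-like model of toluene the order is kept in 91 of these, turned round in none and too close to call in 8; this pair is one of those counted.

With a further pair of the class in view, the gap in the gas phase carries over to the conductor-like model of toluene as it is, within 0.3 kcal/mol in eight cases of ten; a single barrier is another matter: its median move, 1.2 kcal/mol, is at least twice the gap's, 0.1 kcal/mol; these numbers leave aside how near the continuum model comes to the truth.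

Here the gap moves by 0.6 kcal/mol, which is beyond the allowance of 0.3 kcal/mol; the order of the two holds, with the (methoxycarbonyl)methyl member the lower in the gas phase as in the conductor-like model of toluene.

How often such an estimate holds was counted on some computed cases of the class; for further cases it may hold less often.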